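Look at the drawing, and start with what sits on or next to the reacting atoms: `C/[N+:5]([O-:4])=[CH:9]/c1ccc(F)cc1.C/[CH:1]=[CH:6]/[N+](=O)[O-]>>C[N:5]1[O:4][C@H:6]([N+](=O)[O-])[C@@H:1](C)[C@H:9]1c1ccc(F)cc1`.

As drawn, from left to right, this step is a 1,3-dipolar cycloaddition of a nitrone to an alkene.

Take the nitrone first. N5 carries a methyl group and a formal positive charge, O4 is bonded to it and carries a formal negative charge, and C9, double-bonded to N5, bears one hydrogen and a para-fluorophenyl ring. And the alkene? C1 bears a methyl group and one hydrogen, C6 bears a nitro group and one hydrogen, and a double bond joins the two carbons.

Which bonds form? You can count two on the drawing. C9-C1 forms between the ring-bearing carbon of the nitrone and the methyl-bearing carbon of the alkene, and O4-C6 forms between the oxygen of the nitrone and the nitro-bearing carbon. What becomes of the two double bonds? C9-N5 drops to a single bond, and C1-C6 drops to a single bond. The product carries no formal charge on N5 or O4. Its five-membered ring runs N5, O4, C6, C1, C9, and you find C6, C1 and C9 drawn as stereocentres, each with a defined configuration. What shape does the step take at the saddle point? The reacting atoms form a ring of five atoms there, and the shape is endo, with the nitro group as the reference group on the alkene.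

Nothing was optimised in a solvent model: the gas-phase geometries are kept, and the energy in such a model is computed on them as they are; the barriers told here are electronic energies, all at B3LYP-D3(BJ)/def2-SVP; the zero of every barrier is the separated molecules. This step's barrier stands at 8.9 kcal/mol in the gas phase and at 12.3 kcal/mol in a conductor-like polarizable continuum model of acetonitrile: the change of medium shifts the barrier by +3.4 kcal/mol. With 489 steps of this class counted, the median of the shifts is +3.0 kcal/mol, and +1.6 kcal/mol to +4.4 kcal/mol is the span of eight in ten; this step, itself counted, lies within that span. As for a further step of this class, the barrier in the gas phase plus 3.0 kcal/mol serves as the estimate of the one in the conductor-like model of acetonitrile, plus or minus 1.4 kcal/mol, the span's greatest distance from the median; the margin is as wide as the shift scatters in the class and says nothing of a model's accuracy. With this step's own numbers the rule reads 8.9 kcal/mol plus 3.0 kcal/mol, or 11.9 kcal/mol; computed in the conductor-like model of acetonitrile, the barrier is 12.3 kcal/mol; the gap, 0.4 kcal/mol, lies inside the margin; had nothing been added, 3.4 kcal/mol would lie between the two.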